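In `C1C[N+:5]([O-:1])=[CH:9]C1.C[C:2](C=O)=[CH2:8]>>C[C@@:2]1(C=O)[C@H:9]2CCC[N:5]2[O:1][CH2:8]1` two bonds have to form, C9-C2 and O1-C8. No bond breaks outright as drawn: C9-N5 drops to a single bond, and so does C2-C8. As drawn, from left to right, this step is a 1,3-dipolar cycloaddition of a nitrone to an alkene.

The drawing shows what each partner brings. The cyclic nitrone has O1 on N5 and a double bond from N5 to C9, in a ring of five atoms. The alkene has C8 as a methylene end, and C2 bears a methyl and a formyl group. The product contains a new ring of five atoms, made up of O1, N5, C9, C2 and C8, and this ring shares the N5-C9 bond with the old one. The saddle point between the two ends is exo, and in it the formyl group is s-trans to the reacting C2-C8 double bond. How high is that saddle point, and what becomes of its number when the kind of energy, the level of theory or the medium changes?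

Unless something else is named, barriers are counted from the separated molecules and given in electronic energy, in the gas phase, at ωB97M-V/def2-TZVP//B3LYP-D3(BJ)/def2-SVP. Taken this way, the calculation gives the saddle point a 9.0 kcal/mol barrier at ωB97M-V/def2-TZVP//B3LYP-D3(BJ)/def2-SVP in the gas phase, in electronic energy, above the separated molecules.

The kinds of energy can now be taken in turn. Zero-point energy is the next term to enter, and the step then has a 10.7 kcal/mol barrier at ωB97M-V/def2-TZVP//B3LYP-D3(BJ)/def2-SVP in the gas phase, in electronic energy with zero-point energy, above the separated molecules. Moving on to enthalpy, the step shows a 10.0 kcal/mol barrier at ωB97M-V/def2-TZVP//B3LYP-D3(BJ)/def2-SVP in the gas phase, in enthalpy, above the separated molecules. In harmonic free energy the saddle point carries a 23.8 kcal/mol barrier at ωB97M-V/def2-TZVP//B3LYP-D3(BJ)/def2-SVP in the gas phase, in free energy (harmonic, 1 atm), above the separated molecules. Changing the standard state brings a 21.9 kcal/mol barrier at ωB97M-V/def2-TZVP//B3LYP-D3(BJ)/def2-SVP in the gas phase, in free energy (harmonic, 1 M), above the separated molecules.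

The treatment of low modes after Grimme places the entropy of each vibration between that of a harmonic oscillator and that of a free rotor, the softer vibrations lying toward the rotor, while zero-point energy and enthalpy stay harmonic. Treated this way, the low modes yield a 24.2 kcal/mol barrier at ωB97M-V/def2-TZVP//B3LYP-D3(BJ)/def2-SVP in the gas phase, in free energy (low modes after Grimme, 1 atm), above the separated molecules. With the standard state changed once again, the step has a 22.3 kcal/mol barrier at ωB97M-V/def2-TZVP//B3LYP-D3(BJ)/def2-SVP in the gas phase, in free energy (low modes after Grimme, 1 M), above the separated molecules.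

What do other levels of theory make of the same geometries? Keeping the structures of the saddle point and of the minima on both sides as B3LYP-D3(BJ)/def2-SVP gave them, the barrier in electronic energy above the separated molecules in the gas phase is 5.3 kcal/mol at B3LYP-D3(BJ)/def2-SVP, 5.2 kcal/mol at B3LYP-D3(BJ)/6-31G(d), 7.3 kcal/mol at M06-2X/6-311+G(d,p), 7.2 kcal/mol at PBE0-D3(BJ)/def2-TZVP and 9.0 kcal/mol at ωB97M-V/def2-TZVP. Each can also be set against the level that produced the geometries. With B3LYP-D3(BJ)/def2-SVP as the reference, B3LYP-D3(BJ)/6-31G(d)//B3LYP-D3(BJ)/def2-SVP moves the barrier, counted from the separated molecules, by no more than 0.1 kcal/mol, in electronic energy in the gas phase: the two values count as about the same. With B3LYP-D3(BJ)/def2-SVP as the reference, M06-2X/6-311+G(d,p)//B3LYP-D3(BJ)/def2-SVP gives a barrier, counted from the separated molecules, that is 2.0 kcal/mol higher, in electronic energy in the gas phase. With B3LYP-D3(BJ)/def2-SVP as the reference, PBE0-D3(BJ)/def2-TZVP//B3LYP-D3(BJ)/def2-SVP gives a barrier, counted from the separated molecules, that is 1.9 kcal/mol higher, in electronic energy in the gas phase.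

Two solvents remain, each treated with two continuum models. Going from the gas phase to a conductor-like polarizable continuum model of acetonitrile at B3LYP-D3(BJ)/def2-SVP, in electronic energy, raises the barrier, counted from the separated molecules, by 2.4 kcal/mol, and going from the gas phase to the SMD (solvation model based on density) continuum model of acetonitrile at B3LYP-D3(BJ)/def2-SVP, in electronic energy, raises the barrier, counted from the separated molecules, by 1.8 kcal/mol. Going from the gas phase to a conductor-like polarizable continuum model of toluene at B3LYP-D3(BJ)/def2-SVP, in electronic energy, raises the barrier, counted from the separated molecules, by 1.2 kcal/mol, and going from the gas phase to the SMD (solvation model based on density) continuum model of toluene at B3LYP-D3(BJ)/def2-SVP, in electronic energy, raises the barrier, counted from the separated molecules, by 1.7 kcal/mol.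

Where does the step lead? The step has a -11.4 kcal/mol reaction energy at B3LYP-D3(BJ)/def2-SVP in the gas phase, in electronic energy, between the minima at the two ends of the path. It also has a -19.3 kcal/mol reaction energy at ωB97M-V/def2-TZVP//B3LYP-D3(BJ)/def2-SVP in the gas phase, in electronic energy, between the minima at the two ends of the path.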